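`O=C(c1ccco1)[CH:6]=[CH2:7].C1CC1[C:1](=[O:10])[O:4][OH:8]`

Start with the alkene. C6 carries a carbonyl group, and that carbonyl carbon is joined to a furan ring, while C7 is a bare methylene end. In the other molecule, C1 carries a three-membered carbon ring and a doubly bonded oxygen, O10. C1 also holds a chain of two oxygens, O4 and O8, and O8 ends in the hydrogen H8.

The reaction as drawn is `O=C(c1ccco1)[CH:6]=[CH2:7].C1CC1[C:1](=[O:10])[O:4][OH:8]>>O=C(c1ccco1)[C@H:6]1[CH2:7][O:8]1.C1CC1[C:1]([OH:10])=[O:4]`.

The step drawn here, read from left to right, is an epoxidation of an alkene by a peracid (the Prilezhaev reaction).

Reading across the arrow, C7-O8 and C6-O8 form and a ring closes. The drawn product carries a three-membered ring with one oxygen in it. O8-O4 breaks, O8-H8 breaks and H8-O10 forms. C7-C6 drops to a single bond. O4-C1 rises to a double bond, and C1-O10 drops to a single bond.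

How high is the barrier to all of this, and what does that one number stand for? Where does it land when the energy is counted another way? And what do other methods give on the very same geometries?

We need a starting convention: the level is ωB97M-V/def2-TZVP//B3LYP-D3(BJ)/def2-SVP in the gas phase and the energies are given in electronic energy, unless something else is named; a barrier is counted from the separated molecules. For this saddle point the calculation gives a barrier in electronic energy above the separated molecules at ωB97M-V/def2-TZVP//B3LYP-D3(BJ)/def2-SVP in the gas phase that comes to 27.2 kcal/mol.

Now walk through the kinds of energy. Zero-point motion brings us to a barrier in electronic energy with zero-point energy above the separated molecules at ωB97M-V/def2-TZVP//B3LYP-D3(BJ)/def2-SVP in the gas phase that comes to 27.1 kcal/mol. Next in line is a barrier in enthalpy above the separated molecules at ωB97M-V/def2-TZVP//B3LYP-D3(BJ)/def2-SVP in the gas phase that comes to 27.0 kcal/mol.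

The free energy of activation is the free-energy gap between the saddle point and the separated starting molecules at a given temperature and standard state.

The plain harmonic treatment yields a barrier in free energy (harmonic, 1 atm) above the separated molecules at ωB97M-V/def2-TZVP//B3LYP-D3(BJ)/def2-SVP in the gas phase that comes to 38.3 kcal/mol. Handling the low modes differently yields a barrier in free energy (low modes after Grimme, 1 atm) above the separated molecules at ωB97M-V/def2-TZVP//B3LYP-D3(BJ)/def2-SVP in the gas phase that comes to 40.1 kcal/mol. Switching the standard state from the harmonic figure yields a barrier in free energy (harmonic, 1 M) above the separated molecules at ωB97M-V/def2-TZVP//B3LYP-D3(BJ)/def2-SVP in the gas phase that comes to 36.4 kcal/mol. With both switches made, the step stands at a barrier in free energy (low modes after Grimme, 1 M) above the separated molecules at ωB97M-V/def2-TZVP//B3LYP-D3(BJ)/def2-SVP in the gas phase that comes to 38.2 kcal/mol. For the method that built the geometries, going from electronic energy to free energy (low modes after Grimme, 1 M) at B3LYP-D3(BJ)/def2-SVP in the gas phase raises the barrier, counted from the separated molecules, by 11.0 kcal/mol.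

Now keep the geometries and swap the method. On the geometries optimised at B3LYP-D3(BJ)/def2-SVP, the saddle point's and those of the minima on both sides, the barrier in electronic energy above the separated molecules in the gas phase comes to 14.9 kcal/mol at B3LYP-D3(BJ)/def2-SVP, 29.0 kcal/mol at M06-2X/6-311+G(d,p), 18.1 kcal/mol at PBE0-D3(BJ)/def2-SVP, 19.5 kcal/mol at PBE0-D3(BJ)/def2-TZVP and 27.2 kcal/mol at ωB97M-V/def2-TZVP. Beside that row, set against B3LYP-D3(BJ)/def2-SVP, PBE0-D3(BJ)/def2-SVP//B3LYP-D3(BJ)/def2-SVP raises the barrier, counted from the separated molecules, by 3.2 kcal/mol, both in electronic energy in the gas phase. Likewise, set against B3LYP-D3(BJ)/def2-SVP, PBE0-D3(BJ)/def2-TZVP//B3LYP-D3(BJ)/def2-SVP raises the barrier, counted from the separated molecules, by 4.6 kcal/mol, both in electronic energy in the gas phase. The third comparison is this one: set against B3LYP-D3(BJ)/def2-SVP, M06-2X/6-311+G(d,p)//B3LYP-D3(BJ)/def2-SVP raises the barrier, counted from the separated molecules, by 14.1 kcal/mol, both in electronic energy in the gas phase.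

The step ends in a -50.6 kcal/mol reaction energy in electronic energy between the minima at the two ends of the path at ωB97M-V/def2-TZVP//B3LYP-D3(BJ)/def2-SVP in the gas phase. This step also shows a -50.1 kcal/mol reaction energy in electronic energy between the minima at the two ends of the path at B3LYP-D3(BJ)/def2-SVP in the gas phase.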